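At the reactant end of the path stand two partners. One partner is `CC/[CH:9]=[N+:8](/C)[CH2-:1]`: N8 carries a formal positive charge and a methyl group, C9 is joined to N8 by a double bond and bears an ethyl group, and C1 is a methylene end with a formal negative charge, joined to N8 by a single bond. The other partner is `C1COC([C:3]#[CH:4])O1`: C3 and C4 share a triple bond, C4 bears a hydrogen, and C3 bears a five-membered ring that holds two oxygen atoms and three carbon atoms.

The whole step as drawn is `CC/[CH:9]=[N+:8](/C)[CH2-:1].C1COC([C:3]#[CH:4])O1>>CC[C@@H:9]1[N:8](C)[CH2:1][CH:4]=[C:3]1C1OCCO1`. As drawn, from left to right, this step is a 1,3-dipolar cycloaddition of an azomethine ylide to an alkyne. Two bonds form, C9-C3 and C1-C4, and a five-membered ring closes that holds N8, C1, C4, C3 and C9. C9-N8 drops to a single bond. C3-C4 is drawn as a triple bond on the left and as a double bond on the right. The formal charges drawn on N8 and C1 are gone on the right. There, C9 is joined to N8, C3 and the ethyl group and bears a hydrogen, while C1 is joined to N8 and C4.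

The calculation follows these atoms from one side of the reaction to the other. The path runs in one stage. Here the level is B3LYP-D3(BJ)/def2-SVP in the gas phase, energies are told in electronic energy and a barrier is measured from the complex of the two partners, save where something else is named. Bond orders are Wiberg bond orders in the IAO basis and charges are IAO charges.

Where on the path does the transition state lie? The transition state is reached at 23% of the stretch of the path in which the bonds change. Judged by how far the bond changes have come at the transition state, 17% on average (under 40% early, over 60% late), the transition state is early; the per cent of the stretch says where it lies on the way, which is another measure. The atoms to look at there are C9 and C3, and C1 and C4. At 23% of the stretch of the path in which the bonds change, the electronic energy at B3LYP-D3(BJ)/def2-SVP in the gas phase is 2.6 kcal/mol above the complex of the two partners, with C9-C3 at 2.52 Å (bond order 0.18), C1-C4 at 2.53 Å (0.21).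

Which of the two new bonds has come further at the transition state? C1-C4 and C9-C3 are about equally far along at the transition state.

How high is the climb to the transition state? The calculation gives a 2.6 kcal/mol barrier above the complex of the two partners, in electronic energy at B3LYP-D3(BJ)/def2-SVP in the gas phase. Beside it stands a 3.7 kcal/mol barrier above the complex of the two partners, in electronic energy at ωB97M-V/def2-TZVP//B3LYP-D3(BJ)/def2-SVP in the gas phase.

Do C9-C3 and C1-C4 change together or one after the other? Along the path C1-C4 and C9-C3 change together. C1-C4 has made half of its change by 48% of the stretch of the path in which the bonds change. C9-C3 has made half of its change by 51% of that stretch.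

Where do C9-C3 and C1-C4 stand near the close of the stretch in which the bonds change? At 98% of the stretch of the path in which the bonds change, the electronic energy at B3LYP-D3(BJ)/def2-SVP in the gas phase is 61.0 kcal/mol below the complex of the two partners, with C9-C3 at 1.60 Å (bond order 0.93), C1-C4 at 1.56 Å (0.98). From the point at 98% of that stretch the energy has 19.4 kcal/mol yet to fall to the minimum at the product end of the path. The step has a -80.4 kcal/mol reaction energy between the minima at the two ends of the path, in electronic energy at B3LYP-D3(BJ)/def2-SVP in the gas phase.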